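The reactant `[H]/[N:4]=[CH:3]/[C:5](=C)[C:8](C)(CC)[NH2:6]` is an open chain. C8 is a saturated carbon with four different neighbours: a methyl group, an ethyl group, the amino nitrogen N6 and the carbon C5. C5 in turn bears a terminal methylene group through a double bond and is joined to C3, the carbon of an imine whose nitrogen is N4. N6 carries H6. Counting from H6 through N6, C8, C5 and C3 to N4 gives six atoms, and these are the atoms that form the ring at the transition state. The products are `[H]/[N:6]=[C:8](\C)CC` and `C=[C:5]=[CH:3][NH2:4]`. To get there, N4-H6 forms, N6-H6 breaks and C8-C5 breaks. In the drawn structures C8-N6 rises to a double bond, C3-C5 rises to a double bond, and N4-C3 drops to a single bond. The methylene group on C5 keeps its double bond, so C5 ends up between two double bonds.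

The forecaster pictured the step as a cyclic fragmentation with hydrogen transfer and expected a single transition state with no hidden intermediate. The forecaster reasoned that the amino group on C8 should help the carbon-carbon bond to lengthen, and that the hydrogen shift between the two nitrogen atoms should be easy. The forecaster argued that the cumulated double bonds of the product and the loss of a carbon-carbon bond would make the step cost energy overall. From this the forecaster inferred that the transition state would lie on the product side. The forecaster thought that the light hydrogen would move ahead of the heavy skeleton, so N4-H6 was expected to change before C8-C5. The barrier was guessed by weighing the help from the two nitrogen atoms against the cost of the allene and of the broken skeletal bond.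

Two conventions come before the path itself. For the energies, barriers are counted from the minimum at the reactant end of the path; unless something else is named they are given in electronic energy, in the gas phase, at B3LYP-D3(BJ)/def2-SVP. For the bonds, the bond orders are of Wiberg's kind, in the IAO basis and the charges are IAO charges. The place to look near the reactant end is the position of H6 between its two nitrogen atoms, set beside the bond from C8 to C5: at 23% of the stretch of the path in which the bonds change the electronic energy at B3LYP-D3(BJ)/def2-SVP in the gas phase is 28.6 kcal/mol above the minimum at the reactant end of the path, with N4-H6 at 1.83 Å (bond order 0.09), N6-H6 at 1.03 Å (0.83), C8-C5 at 1.93 Å (0.74). Where does the top of the path lie? In the calculation the transition state comes at 64% of the stretch of the path in which the bonds change. Its height is a barrier in electronic energy above the minimum at the reactant end of the path at B3LYP-D3(BJ)/def2-SVP in the gas phase that comes to 51.0 kcal/mol. On the same geometries the second level yields a barrier in electronic energy above the minimum at the reactant end of the path at ωB97M-V/def2-TZVP//B3LYP-D3(BJ)/def2-SVP in the gas phase that comes to 59.6 kcal/mol. As to that height, the blind forecast of 41.0 kcal/mol for the barrier in electronic energy above the minimum at the reactant end of the path at B3LYP-D3(BJ)/def2-SVP in the gas phase was 10.0 kcal/mol too low. Regarding the location of the saddle point, the blind forecast that the transition state would be late does not hold: judged by how far the bond changes have come, the transition state is central.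

Beyond the top the same three bonds are worth reading again, with attention to which nitrogen now holds H6: at 74% of the stretch of the path in which the bonds change the electronic energy at B3LYP-D3(BJ)/def2-SVP in the gas phase is 47.1 kcal/mol above the minimum at the reactant end of the path, with N4-H6 at 1.06 Å (bond order 0.70), N6-H6 at 1.53 Å (0.21), C8-C5 at 2.38 Å (0.17). For the two bonds to the hydrogen, along the path N6-H6 and N4-H6 change together. The remaining questions concern the hydrogen against the skeleton and the number of stages. On the sequence of these two changes, the blind forecast that N4-H6 would change before C8-C5 along the path has the numbers leaning against it: near the reactant end they put C8-C5 ahead, though not by enough on every measure for a firm call. The forecast that the path would run in one stage holds: the path runs in one stage.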